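The ring of atoms in which the bonds change has five members, and the reaction as drawn supplies them from two molecules: `[N-:1]=[N+:6]=[O:9].Clc1cccc(C[C:5]#[CH:7])c1>>Clc1cccc(C[c:5]2[n:1][n:6][o:9][cH:7]2)c1`. As drawn, from left to right, this step is a 1,3-dipolar cycloaddition of nitrous oxide to an alkyne. On the left stands nitrous oxide, `[N-:1]=[N+:6]=[O:9]`, an open chain of three atoms with N6 in the middle, bonded to N1 at one end and to O9 at the other. The drawing places a negative formal charge on N1 and a positive formal charge on N6. The second molecule, `[CH:7]#[C:5]Cc1cccc(Cl)c1`, is a terminal alkyne whose triple bond joins C5 and C7. C7 is the terminal alkyne carbon and carries a hydrogen atom; C5 carries a methylene group, which links it to a benzene ring with a chlorine atom in the meta position. On the right stands a single molecule, `Clc1cccc(C[c:5]2[cH:7][o:9][n:6][n:1]2)c1`, and every atom of both reactants is in it. Two bonds are new there, O9-C7 and N1-C5, each joining an end of the three-atom chain to an end of the alkyne. They close a five-membered ring of one oxygen, two nitrogens and two carbons, with no formal charge on any ring atom. No bond of the reactants is lost outright. O9-N6 drops to a single bond, and C7-C5, a triple bond in the alkyne, is a bond of the ring in the product. Both reaction energies are differences between the separate, relaxed molecules of the two sides, product side less reactant side; the class is one in which two molecules become one; geometries, harmonic frequencies and energies are all computed at B3LYP-D3(BJ)/def2-SVP in the gas phase. In electronic energy the reaction energy is -45.1 kcal/mol, with zero-point energy -41.4 kcal/mol: this step's correction comes to +3.7 kcal/mol. Joining two molecules into one turns part of their free motion into vibrations; each vibration holds zero-point energy even at absolute zero, and the product side carries more of that energy. Class aside, over 22,029 computed steps in which two molecules become one, none larger than 28 non-hydrogen atoms, the median correction is +4.5 kcal/mol, four in five from +3.4 kcal/mol to +5.6 kcal/mol; where no class is known, add 4.5 kcal/mol to the electronic reaction energy and keep a margin of 1.1 kcal/mol. That count is mostly of cycloadditions, though, and a whole class of any kind can lie outside its margin. In this one class 56 steps are counted: median correction +3.5 kcal/mol, four fifths of them between +3.2 kcal/mol and +3.9 kcal/mol; the step told here stands inside that range. The class's rule gives a further step's reaction energy with zero-point energy as its electronic reaction energy plus 3.5 kcal/mol, give or take 0.4 kcal/mol (how far that range reaches from its median); the margins told here describe the correction's spread, not the reaction energy's accuracy. On this step the coarser rule gives -40.6 kcal/mol against -41.4 kcal/mol computed: 0.8 kcal/mol apart, inside the coarser rule's margin of 1.1 kcal/mol. The class's rule yields -45.1 kcal/mol plus 3.5 kcal/mol, that is -41.6 kcal/mol, and leaves 0.2 kcal/mol to the computed -41.4 kcal/mol: inside the class's margin of 0.4 kcal/mol; the nearer estimate is the class's.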